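`[CH2:5]=[S+:1][O-:9].CO/[CH:2]=[CH:3]/C=O`

The ring in which the bonds change holds five atoms, C5, S1, O9, C2 and C3, and they come from two molecules: `[CH2:5]=[S+:1][O-:9].CO/[CH:2]=[CH:3]/C=O>>CO[C@@H:2]1[O:9][S:1][CH2:5][C@H:3]1C=O`. As drawn, from left to right, this step is a 1,3-dipolar cycloaddition of a sulfine (a thiocarbonyl oxide) to an alkene. The sulfine `[CH2:5]=[S+:1][O-:9]` brings three of the ring atoms: a methylene end at C5, doubly bonded to S1, which carries a formal positive charge and is also bonded to O9, which carries a formal negative charge. The alkene `CO/[CH:2]=[CH:3]/C=O` brings the other two, the double bond C3-C2, with a methoxy group on C2 and a formyl group on C3, drawn trans across that bond. Two bonds form: C5-C3 joins the methylene carbon to the carbon with the formyl group, and O9-C2 joins the oxygen to the carbon with the methoxy group. C5-S1 drops to a single bond, and C3-C2 drops to a single bond. The product `CO[C@@H:2]1[O:9][S:1][CH2:5][C@H:3]1C=O` is one neutral molecule, with the formal charges on S1 and O9 gone from the drawing. C2 now bears two oxygens, and both C2 and C3 are drawn as stereocentres. For both reaction energies the reactant side's energy is taken off the product side's: a difference between the separate, relaxed molecules of the two sides; the level is B3LYP-D3(BJ)/def2-SVP in the gas phase, for geometries and harmonic frequencies too; in this class two molecules become one; free energies are for ideal gases at 298.15 K, each species at 1 atm. The electronic reaction energy of this step, -42.1 kcal/mol, becomes -25.4 kcal/mol in free energy: the correction amounts to +16.7 kcal/mol. By itself the entropy term is +13.6 kcal/mol: of two molecules' translation and rotation only one molecule's is left in the product; the remaining +3.1 kcal/mol of the correction comes from zero-point energy and thermal enthalpy. Across all classes, over 22,021 computed steps in which two molecules become one (none larger than 28 non-hydrogen atoms), the middle one of the corrections is +18.1 kcal/mol; four in five stay between +16.1 kcal/mol and +19.7 kcal/mol; so a step of no known class is estimated by its electronic reaction energy plus 18.1 kcal/mol, with 2.0 kcal/mol as the margin. That margin comes from the classes counted, most of them cycloadditions, and does not hold for every class: many steps that join two molecules add only about 15 kcal/mol. Set apart as this class, 512 counted steps show a median correction of +18.6 kcal/mol, with +17.7 kcal/mol to +19.7 kcal/mol for four in five; this step's own correction lies under that range. On a further step of the class the estimate of the reaction energy in free energy is its electronic reaction energy plus 18.6 kcal/mol, give or take 1.1 kcal/mol, as far as that range reaches from the median; what the margin covers is the correction's spread, not the error of a reaction energy. Worked on this step, the rule by the count of molecules gives -24.0 kcal/mol; computed: -25.4 kcal/mol; 1.4 kcal/mol apart, inside the count's margin of 2.0 kcal/mol. Worked with the class's median, -42.1 kcal/mol plus 18.6 kcal/mol comes to -23.5 kcal/mol, 1.9 kcal/mol from the computed -25.4 kcal/mol, outside the class's margin of 1.1 kcal/mol; on this step the rule by the count of molecules is the closer of the two. Oxidised sulfur needs a larger basis than def2-SVP. On the same geometries the more reliable ωB97M-V/def2-TZVP gives this step an electronic reaction energy of -33.9 kcal/mol.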